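The three-atom unit of `C[C:2]#[N+:3][CH2-:5]` runs from C2 through N3 to C5. C2 carries a methyl group and is drawn with a triple bond to N3, the atom with the formal positive charge. C5 is a methylene end, drawn with a single bond to N3 and holding the formal negative charge. The other reactant, `CC(C)[C:7]#[C:6]C`, has its triple bond between C7 and C6: C7 bears an isopropyl group and C6 a methyl group. The drawn product is `CC(C)[C:7]1=[C:6](C)[CH2:5][N:3]=[C:2]1C`.

As drawn, from left to right, this step is a 1,3-dipolar cycloaddition of a nitrile ylide to an alkyne.

Two bonds form in this step, C2-C7 and C5-C6. The product contains a five-membered ring of four carbons and one nitrogen. C2-N3 and C7-C6 are each drawn as a triple bond on the left and as a double bond on the right, where C7 still bears the isopropyl group and C6 the methyl group. In the ring as drawn, the isopropyl-bearing C7 stands next to C2, and the methyl-bearing C6 stands next to C5. The drawing fixes these connections and leaves two matters open: where the transition state lies on the path, and how high it stands.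

The setting, unless another is named: electronic energy, B3LYP-D3(BJ)/def2-SVP, the gas phase; a barrier is measured from the complex of the two partners. The charges are IAO charges and the bond orders are of Wiberg's kind, in the IAO basis.

The atoms to watch are C2 and C7 on one side, C5 and C6 on the other. 1% into the stretch of the path in which the bonds change, the electronic energy at B3LYP-D3(BJ)/def2-SVP in the gas phase stands at 9.3 kcal/mol above the complex of the two partners; C2-C7 is 2.70 Å long (bond order 0.06), C5-C6 is 2.86 Å long (0.05).

C6 and C7 are the alkyne carbons, and C2 and C5 are the two carbon ends of the other reactant. Where does the transition state lie? The transition state comes at 28% of the stretch of the path in which the bonds change. How do the two forming bonds place it by their bond orders? The two forming bonds have made 19% of their change in bond order at the transition state, on average: by that measure (under 40% early, over 60% late) it is early; where it lies on the way, in per cent of the stretch, is another measure.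

How high is the saddle point? The calculation finds a barrier of 13.3 kcal/mol at B3LYP-D3(BJ)/def2-SVP in the gas phase, in electronic energy, above the complex of the two partners. Beside it stands a barrier of 14.5 kcal/mol at ωB97M-V/def2-TZVP//B3LYP-D3(BJ)/def2-SVP in the gas phase, in electronic energy, above the complex of the two partners.

What separates C2 from C7, and C5 from C6, once the path has passed that saddle point? 51% into the stretch of the path in which the bonds change, the electronic energy at B3LYP-D3(BJ)/def2-SVP in the gas phase stands at 3.5 kcal/mol above the complex of the two partners; C2-C7 is 2.22 Å long (bond order 0.50), C5-C6 is 2.14 Å long (0.55).

The path goes on beyond the point at 51% of that stretch: the energy there is still 87.9 kcal/mol above the minimum at the product end of the path. The step has a reaction energy of -84.4 kcal/mol at B3LYP-D3(BJ)/def2-SVP in the gas phase, in electronic energy, between the minima at the two ends of the path.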